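Start with the ketone and read its ring as drawn: `C[C:5]1=[C:9](c2cccc([N+](=O)[O-])c2)[CH2:7][C:8](=[O:3])[CH2:6]1`. What do you find around the carbonyl carbon C8? It carries the oxygen O3, and on either side of it stands a methylene carbon, C6 on one hand and C7 on the other, each with two hydrogens. Go on round the ring and you reach its one carbon-carbon double bond, between C5 and C9. What sits on those two atoms? C5 bears a methyl group and is joined to C6, while C9 bears a phenyl ring with a nitro group in the meta position and is joined to C7. Count the ring atoms, C5, C9, C7, C8 and C6, and you have five. Now you can read the whole reaction as drawn: `C[C:5]1=[C:9](c2cccc([N+](=O)[O-])c2)[CH2:7][C:8](=[O:3])[CH2:6]1>>C[C:5]([C:9](c1cccc([N+](=O)[O-])c1)=[CH2:7])=[CH2:6].[C-:8]#[O+:3]`. As drawn, from left to right, this step is a cheletropic loss of carbon monoxide from a cyclic ketone to a diene.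

Which bonds have to change? Two bonds break, C7-C8 and C6-C8, and you will notice that both end at the carbonyl carbon. C8-O3 rises to a triple bond. This pair of atoms is the carbon monoxide on the right of the arrow, `[C-]#[O+]`. And what becomes of the four ring carbons left behind? C7-C9 rises to a double bond. C5-C6 rises to a double bond too. C9-C5 drops to a single bond. The methyl group on C5 and the aryl ring on C9 keep their bonds to those atoms. The ring is gone, and you now have an open-chain diene, `[CH2:6]=[C:5](C)[C:9](=[CH2:7])c1cccc([N+](=O)[O-])c1`, whose two double bonds end in the methylene carbons C6 and C7.

Counted from the reactant at its lowest located minimum: electronic energies, gas phase, geometries from B3LYP-D3(BJ)/def2-SVP throughout. From M06-2X/def2-TZVP to ωB97M-V/def2-TZVP this step's barrier goes from 55.5 kcal/mol to 57.5 kcal/mol: by +2.0 kcal/mol. The 378 steps of its class computed alike show +2.4 kcal/mol in the median for that change, eight of ten between +2.0 kcal/mol and +2.7 kcal/mol: this step lies at the lower edge of that span. What to allow for on a next step of this class computed alike: 0.4 kcal/mol around the barrier at M06-2X/def2-TZVP with the class's median added, as in eight of ten or more of these steps. This step's own sum, 57.9 kcal/mol, misses its barrier at ωB97M-V/def2-TZVP by 0.4 kcal/mol: within the allowance.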